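How high is the barrier of this step, and which number should I quote when several are going around?

Start with the drawing: `O=[c:3]1[o:6][c:2](-c2c(F)c(F)c(F)c(F)c2F)[n:5][n:9]1C1CC1>>O=[C:3]=[O:6].Fc1c(F)c(F)c([C:2]#[N+:5][N-:9]C2CC2)c(F)c1F`. The ring has five atoms. C2 carries the pentafluorophenyl group and N9 carries the cyclopropyl group. C3 is the carbonyl carbon, bonded to O6 and N9, and N5 is bonded to C2 and N9. The bonds C2-O6 and N9-C3 break, so C3 and O6 leave with the carbonyl oxygen as carbon dioxide, and C2, N5 and N9 stay joined.

The step drawn here, read from left to right, is a loss of carbon dioxide from a 1,3,4-oxadiazol-2(3H)-one to a nitrile imine.

What would one expect from these structures alone? The forecaster reasoned that the pentafluorophenyl group on C2 should spread negative character at the carbon end of the dipole and lower the barrier somewhat. The forecaster thought the cyclopropyl group on N9 would help less. Against these, the ring should lose a partial stabilisation. The forecaster judged the nitrile imine an intrinsically high-energy dipole and carbon dioxide extremely stable. The two products should therefore lie above the ring in electronic energy. The forecaster concluded that the step would face a heavy barrier and end uphill of the ring.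

Now for your question, which has several honest answers, because one saddle point can be quoted in several ways. We need to fix our terms before any number.

Unless something else is named, an energy here is an electronic energy at ωB97M-V/def2-TZVP on geometries from B3LYP-D3(BJ)/def2-SVP in the gas phase and a barrier is counted from the reactant at its lowest located minimum.

The bare electronic energy is where we begin, and the calculation gives a barrier that comes to 59.5 kcal/mol above the reactant at its lowest located minimum, in electronic energy at ωB97M-V/def2-TZVP//B3LYP-D3(BJ)/def2-SVP in the gas phase. On the height of this saddle point, the blind forecast of 40.0 kcal/mol for the barrier in electronic energy above the reactant at its lowest located minimum at ωB97M-V/def2-TZVP//B3LYP-D3(BJ)/def2-SVP in the gas phase proved 19.5 kcal/mol too low.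

Next we go from one kind of energy to the following one, always at the same saddle point. Zero-point energy comes in first, with a barrier that comes to 56.6 kcal/mol above the reactant at its lowest located minimum, in electronic energy with zero-point energy at ωB97M-V/def2-TZVP//B3LYP-D3(BJ)/def2-SVP in the gas phase. Enthalpy is the next kind and brings a barrier that comes to 57.2 kcal/mol above the reactant at its lowest located minimum, in enthalpy at ωB97M-V/def2-TZVP//B3LYP-D3(BJ)/def2-SVP in the gas phase. Free energy comes after that, and the harmonic treatment yields a barrier that comes to 54.9 kcal/mol above the reactant at its lowest located minimum, in free energy (harmonic, 1 atm) at ωB97M-V/def2-TZVP//B3LYP-D3(BJ)/def2-SVP in the gas phase. Treating the low modes separately, the calculation reaches a barrier that comes to 55.6 kcal/mol above the reactant at its lowest located minimum, in free energy (low modes after Grimme, 1 atm) at ωB97M-V/def2-TZVP//B3LYP-D3(BJ)/def2-SVP in the gas phase.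

One choice remains. The standard state of a free energy for dissolved molecules is the fixed reference concentration at which each species is counted. On the molar standard state, the harmonic treatment has a barrier that comes to 54.9 kcal/mol above the reactant at its lowest located minimum, in free energy (harmonic, 1 M) at ωB97M-V/def2-TZVP//B3LYP-D3(BJ)/def2-SVP in the gas phase. The low-mode treatment on that same state has a barrier that comes to 55.6 kcal/mol above the reactant at its lowest located minimum, in free energy (low modes after Grimme, 1 M) at ωB97M-V/def2-TZVP//B3LYP-D3(BJ)/def2-SVP in the gas phase.

Finally, where does the step lead? The calculation reports a 34.8 kcal/mol reaction energy between the minima at the two ends of the path, in electronic energy at B3LYP-D3(BJ)/def2-SVP in the gas phase. The triple-zeta energies give a 42.0 kcal/mol reaction energy between the minima at the two ends of the path, in electronic energy at ωB97M-V/def2-TZVP//B3LYP-D3(BJ)/def2-SVP in the gas phase. The separated products show a 46.2 kcal/mol reaction energy between the separate, relaxed molecules of the two sides, in electronic energy at ωB97M-V/def2-TZVP//B3LYP-D3(BJ)/def2-SVP in the gas phase. The blind forecast of 21.0 kcal/mol for the reaction energy in electronic energy between the separate, relaxed molecules of the two sides at ωB97M-V/def2-TZVP//B3LYP-D3(BJ)/def2-SVP in the gas phase proved 25.2 kcal/mol too low.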